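Let us put both partners on the board and read what is drawn. The first is `CC[C:5](C)=[N+:6]=[N-:2]`. Its carbon C5 carries an ethyl group and a methyl group and is doubly bonded to N6, which bears the formal positive charge; N6 in turn is doubly bonded to the terminal N2, which bears the formal negative charge. The second partner is `C1[CH:4]=[CH:3]1`, a ring of three carbons in which C4 and C3 share the double bond, each holds one hydrogen, and a methylene group bridges them.

The product is `CC[C@:5]1(C)[N:6]=[N:2][C@H:3]2C[C@@H:4]12`. Reading across, two bonds form: C5-C4 is a new bond, and N2-C3 is a new bond. C5-N6 drops to a single bond, and C4-C3 drops to a single bond as well. The small carbon ring survives and is now fused, through C3 and C4, to a new ring holding both nitrogens. C5 ends up with four different neighbours: ethyl, methyl, N6 and C4. At the saddle point the reacting atoms C5, N6, N2, C3 and C4 close a ring of five atoms.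

What do we want to know? Where on the path does the transition state lie? How long are the two new bonds there, and what are their bond orders? How high is the climb? And where do the two new bonds stand when we are close to the product end?

We need conventions before any value goes on the board. On bonding, bond orders are Wiberg bond orders in the IAO basis. On energies, the level is B3LYP-D3(BJ)/def2-SVP in the gas phase and the energies are given in electronic energy, unless something else is named; a barrier is counted from the complex of the two partners.

We start walking from the reactant end and stop at the top of the profile, looking at the two gaps that have to close, one at the carbon end of the three-atom partner and one at its nitrogen end. In the calculation, at 27% of the stretch of the path in which the bonds change the electronic energy at B3LYP-D3(BJ)/def2-SVP in the gas phase is 7.6 kcal/mol above the complex of the two partners, with C5-C4 at 2.31 Å (bond order 0.26), N2-C3 at 2.43 Å (0.21). As for the position of this point, judged by how far the bond changes have come, the transition state is early.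

The height of the profile then comes out as a barrier of 7.6 kcal/mol in electronic energy above the complex of the two partners at B3LYP-D3(BJ)/def2-SVP in the gas phase. On the same geometries, the second treatment returns a barrier of 9.3 kcal/mol in electronic energy above the complex of the two partners at ωB97M-V/def2-TZVP//B3LYP-D3(BJ)/def2-SVP in the gas phase.

Is there any further stop on the way to the product? The computed profile answers that the path has a single stage.

We walk on toward the product end and look again at the same two contacts, and at the energy beside them: at 77% of the stretch of the path in which the bonds change the electronic energy at B3LYP-D3(BJ)/def2-SVP in the gas phase is 28.6 kcal/mol below the complex of the two partners, with C5-C4 at 1.70 Å (bond order 0.89), N2-C3 at 1.91 Å (0.75).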